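On the left of `CO[C:7](=O)[C@:5]1(C)[CH:6]=[CH:3][CH:2]=[C:9]1COC(C)=O>>CO[C:7](=O)[C@H:6]1[C:5](C)=[C:9](COC(C)=O)[CH:2]=[CH:3]1` stands a five-membered carbon ring, and the groups on it are what I read first. C5 is the one saturated ring carbon, and it carries a methyl group and a methyl ester group, attached through the ester carbon C7. On one side of C5 lies C6, which has one hydrogen and a double bond to C3. On the other side lies C9, which carries a methylene bearing an acetate and has a double bond to C2. C3 and C2 each have one hydrogen and are joined by a single bond, so the diene runs from C6 round the ring to C9.

Now the right-hand side. The ring still has its five carbons, the methyl group still sits on C5, and the methylene with its acetate still sits on C9. The ester group has changed places: C7 now hangs on C6, which has kept its hydrogen. So the ester has walked one position round the ring, from C5 to its neighbour C6. The stereocentre changes address too: it is C5 on the left and C6 on the right.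

Count the bonds. One forms and one breaks: C7-C6 forms and C7-C5 breaks. The ring has to rewrite its double bonds as well: C5-C9 rises to a double bond, C3-C2 rises to a double bond, C6-C3 drops to a single bond, and C2-C9 drops to a single bond. The diene on the right runs from C5 through C9 and C2 to C3. No bond of the acetate changes, and the ester travels whole, with its two oxygens and its methyl. How high is the pass between these two structures?

Each number in a solvent rests on single points at the gas-phase geometries, in electronic energy at B3LYP-D3(BJ)/def2-SVP, and is set against the gas phase; the barrier is counted from the minimum at the reactant end of the path; up to 0.5 kcal/mol counts as about the same. For this walk of the ester the calculation finds a barrier of 26.6 kcal/mol in the gas phase. The conductor-like model raises the barrier by 1.0 kcal/mol in acetonitrile and raises it by 0.5 kcal/mol in toluene: the second counts as about the same as in the gas phase. SMD raises the barrier by 0.7 kcal/mol in acetonitrile and raises it by 0.2 kcal/mol in toluene: the second counts as about the same as in the gas phase. For each solvent the two continuum models, the conductor-like one and SMD, give barriers within 0.5 kcal/mol of each other. By charge is meant the IAO charge. The labelled atoms are the ring carbons C5, C6, C3, C2 and C9 and the ester carbon C7, and at them C7-C6 forms, C7-C5 breaks, C5-C9 rises to a double bond, C3-C2 rises to a double bond, C6-C3 drops to a single bond and C2-C9 drops to a single bond. Signs aside, the labelled atoms bear about as much charge at the transition state as at the reactant end of the path. Take 100 steps computed alike whose labelled atoms bear about as much charge, signs aside, at the transition state: acetonitrile in the conductor-like model lowers the barrier in 46 of them, leaves it about the same in 36 and raises it in 18; this step is among the 18 with the higher barrier; in SMD acetonitrile raises this step's barrier.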